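`C[N+:2]([B-:6](F)(F)[CH2:4][CH:8]=[CH2:7])=[C:1](C)C`

I start with the atoms. C1 is the imine carbon: it carries two methyl groups and a double bond to N2. N2 carries a methyl group and a formal positive charge, and it is bonded to B6. B6 carries a formal negative charge and two fluorines. B6 also holds the allyl group through the methylene carbon C4, then comes C8, and C8 has a double bond to the terminal carbon C7.

The reaction as drawn is `C[N+:2]([B-:6](F)(F)[CH2:4][CH:8]=[CH2:7])=[C:1](C)C>>C[N:2]([B:6](F)F)[C:1](C)(C)[CH2:7][CH:8]=[CH2:4]`.

As drawn, from left to right, this step is a transfer of the allyl group from boron to the imine carbon within the adduct of an allylborane with an imine, over a ring of six, giving an aminoborane.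

I read the changes off the drawing. C7-C1 forms and C4-B6 breaks. C8-C4 rises to a double bond. C7-C8 drops to a single bond, and N2-C1 drops to a single bond. At the saddle point the ring is a chair.

One saddle point, so what is its barrier? Which kind of energy do I quote, and where do I start the count?

I fix my convention now: unless something else is named, barriers are counted from the reactant at its lowest located minimum and given in electronic energy, in the gas phase, at ωB97M-V/def2-TZVP//B3LYP-D3(BJ)/def2-SVP. On that footing the calculation has a barrier that comes to 14.8 kcal/mol in electronic energy above the reactant at its lowest located minimum at ωB97M-V/def2-TZVP//B3LYP-D3(BJ)/def2-SVP in the gas phase.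

Now I go through the kinds of energy, one at a time. With zero-point energy I get a barrier that comes to 15.5 kcal/mol in electronic energy with zero-point energy above the reactant at its lowest located minimum at ωB97M-V/def2-TZVP//B3LYP-D3(BJ)/def2-SVP in the gas phase. For enthalpy I have a barrier that comes to 14.4 kcal/mol in enthalpy above the reactant at its lowest located minimum at ωB97M-V/def2-TZVP//B3LYP-D3(BJ)/def2-SVP in the gas phase. Harmonic free energy gives a barrier that comes to 18.0 kcal/mol in free energy (harmonic, 1 atm) above the reactant at its lowest located minimum at ωB97M-V/def2-TZVP//B3LYP-D3(BJ)/def2-SVP in the gas phase.

Next come the soft vibrations. The treatment after Grimme gives each vibration an entropy between that of a harmonic oscillator and that of a free rotor, the softer the vibration the closer to the rotor, and it keeps zero-point energy and enthalpy harmonic. That treatment yields a barrier that comes to 17.2 kcal/mol in free energy (low modes after Grimme, 1 atm) above the reactant at its lowest located minimum at ωB97M-V/def2-TZVP//B3LYP-D3(BJ)/def2-SVP in the gas phase.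

Now I switch the standard state. Harmonic free energy then stands at a barrier that comes to 18.0 kcal/mol in free energy (harmonic, 1 M) above the reactant at its lowest located minimum at ωB97M-V/def2-TZVP//B3LYP-D3(BJ)/def2-SVP in the gas phase. The Grimme treatment then stands at a barrier that comes to 17.2 kcal/mol in free energy (low modes after Grimme, 1 M) above the reactant at its lowest located minimum at ωB97M-V/def2-TZVP//B3LYP-D3(BJ)/def2-SVP in the gas phase.

What about the zero? The minimum at the reactant end of the path is a starting point of its own. Counted from there, I have a barrier that comes to 14.5 kcal/mol in electronic energy above the minimum at the reactant end of the path at ωB97M-V/def2-TZVP//B3LYP-D3(BJ)/def2-SVP in the gas phase.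

Where does the step lead? The smaller basis shows a reaction energy of -13.2 kcal/mol in electronic energy between the minima at the two ends of the path at B3LYP-D3(BJ)/def2-SVP in the gas phase. The step also has a reaction energy of -15.2 kcal/mol in electronic energy between the minima at the two ends of the path at ωB97M-V/def2-TZVP//B3LYP-D3(BJ)/def2-SVP in the gas phase.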